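`COC[C:9](=O)[O:4]/[CH:1]=[CH:3]\[C:7](C)=[O:2]>>COC[C:9](=O)[O:2]/[C:7](C)=[CH:3]\[CH:1]=[O:4]`

`CC(=O)c1ccc([C:9](=O)[O:4]/[CH:1]=[CH:3]\[C:7](C)=[O:2])cc1>>CC(=O)c1ccc([C:9](=O)[O:2]/[C:7](C)=[CH:3]\[CH:1]=[O:4])cc1`

One class holds both reactions shown: taken from left to right as drawn, either one is a 1,5-shift of an acyl group between the two oxygens of an enol ester of a 1,3-dicarbonyl compound.

The single change between the two structures on either side is the group on C9: methoxymethyl in the methoxymethyl member, 4-acetylphenyl in the 4-acetylphenyl member. On the left-hand side of each reaction stands an enol ester. The acyl carbon C9 is bonded to O4, O4 to the alkene carbon C1, and C1 by a double bond to C3; C3 carries the ketone carbon C7, whose carbonyl oxygen is O2. On the right-hand side stands another enol ester. Here C9 is bonded to O2, O2 to C7, and C7 by a double bond to C3; C3 carries the aldehyde carbon C1, whose carbonyl oxygen is O4. For both reactions, O2-C9 forms and O4-C9 breaks. C7-C3 and C1-O4 each rise to a double bond; O2-C7 and C3-C1 each drop to a single bond. The varied group stands directly on C9, an atom whose bonds change, on both sides of each reaction. In the methoxymethyl member, a methylene carbon is joined to C9 and carries the methoxy oxygen. In the 4-acetylphenyl member, a ring carbon is joined to C9, and the acetyl group stands on the ring position opposite that carbon.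

The four numbers rest on the structures optimised at B3LYP-D3(BJ)/def2-SVP; the four reaction energies are electronic energies, computed for the gas phase; reaction energies are ranked with their signs, the more negative being the lower, and not ranked at 1.0 kcal/mol or less apart; right-hand side less left-hand side, taken between the reactant and the product, each at its lowest located minimum: that is either member's reaction energy.

The methoxymethyl member has a reaction energy of 0.4 kcal/mol at M06-2X/def2-TZVP, the 4-acetylphenyl member one of 5.2 kcal/mol; the methoxymethyl member's reaction energy is the lower of the two, by 4.8 kcal/mol.

At ωB97M-V/def2-TZVP, 0.7 kcal/mol is computed as the reaction energy of the methoxymethyl member, 5.4 kcal/mol as that of the 4-acetylphenyl member: a difference of 4.7 kcal/mol, and the methoxymethyl member lies lower.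

Subtracting the methoxymethyl member's reaction energy from the 4-acetylphenyl member's gives the energy of a formal exchange: the 4-acetylphenyl member's reaction forwards, the methoxymethyl member's backwards.

The step from M06-2X/def2-TZVP to ωB97M-V/def2-TZVP changes the reaction energy of the methoxymethyl member by +0.3 kcal/mol and that of the 4-acetylphenyl member by +0.2 kcal/mol; the difference between the two changes by 0.1 kcal/mol, from +4.8 kcal/mol to +4.7 kcal/mol.

For 310 pairs from 234 reactions of the class, 0.2 kcal/mol is the median size of a difference's change, 0.1 kcal/mol that of a reaction energy's shift; in eight pairs out of ten the change is 0.3 kcal/mol or less; a lower member is named at M06-2X/def2-TZVP in 93 pairs; at ωB97M-V/def2-TZVP that member stays lower in 84, gives way in none, and the call is too close in 9; that count includes this pair.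

In the case of one more pair from this class, take the difference at ωB97M-V/def2-TZVP to be its value at M06-2X/def2-TZVP: within 0.3 kcal/mol of that value eight times out of ten; of the 93 ranked pairs the ranking survives in 84; in this class one reaction energy alone shifts no more than a difference changes: 0.1 kcal/mol against 0.2 kcal/mol in the median; whether either level is right in itself, these counts do not say.

In this pair the difference changes by 0.1 kcal/mol, within the rule's 0.3 kcal/mol; at M06-2X/def2-TZVP as at ωB97M-V/def2-TZVP, the lower reaction energy belongs to the methoxymethyl member.

How often such an estimate holds was counted on some computed cases of the class; for further cases it may hold less often.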